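Student: How much does the barrier of this carbon shift depend on the level at which it is evaluated?

Tutor: Let us begin with the structures. The reactant is `[H]/N=[C:1]([C:4](=C)O)/[CH:7]=[C:2](\C)N`. C1 is an imine carbon, doubly bonded to a nitrogen that bears a hydrogen. On one side C1 holds C4, a vinylic carbon that carries a hydroxyl group and a terminal methylene end. On the other side C1 is joined to C7, a carbon with one hydrogen, and C7 is doubly bonded to C2, which bears a methyl group and an amino group. The product is `C=[C:4](O)[C:2](C)(N)[CH:7]=[C:1]=N`. There C4, with its hydroxyl group and its methylene end, sits on C2.

Reading one drawing against the other gives the changes. C4-C1 breaks and C4-C2 forms. C2-C7 drops to a single bond, and C1-C7 rises to a double bond. At the saddle point the reacting atoms C1, C7, C2 and C4 form a ring of four atoms.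

The saddle point and the minima on both sides were optimised at B3LYP-D3(BJ)/def2-SVP, and every other level named below is a single point on those geometries. What does the move to each of the other two levels do to the barrier? How high is the barrier at each of the three?

A convention comes before any energy: barriers are counted from the minimum at the reactant end of the path; unless something else is named they are given in electronic energy, in the gas phase, at B3LYP-D3(BJ)/def2-SVP.

Now the shifts, one level after the other. For this saddle point, going from B3LYP-D3(BJ)/def2-SVP to M06-2X/def2-TZVP//B3LYP-D3(BJ)/def2-SVP, in electronic energy in the gas phase, raises the barrier, counted from the minimum at the reactant end of the path, by 3.1 kcal/mol. Likewise, going from B3LYP-D3(BJ)/def2-SVP to ωB97M-V/def2-TZVP//B3LYP-D3(BJ)/def2-SVP, in electronic energy in the gas phase, raises the barrier, counted from the minimum at the reactant end of the path, by 3.2 kcal/mol.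

Then the barriers themselves, in the same order of levels. For the migration of C4, on the geometries optimised at B3LYP-D3(BJ)/def2-SVP, the saddle point's and those of the minima on both sides, the barrier in electronic energy above the minimum at the reactant end of the path in the gas phase comes to 74.4 kcal/mol at B3LYP-D3(BJ)/def2-SVP, 77.5 kcal/mol at M06-2X/def2-TZVP and 77.5 kcal/mol at ωB97M-V/def2-TZVP.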